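Seen from the structures alone, the first thought goes to the two ends of the carbon chain: `FC(F)(F)/C=C(C(F)(F)F)/[CH:7]=[CH:8]\[CH:9]=[CH:1]/[CH3:4]>>FC(F)(F)/C=C(\C(F)(F)F)[CH2:7]/[CH:8]=[CH:9]\[CH:1]=[CH2:4]`. As drawn, from left to right, this step is a [1,5]-sigmatropic hydrogen shift.

What can be read off the drawing? H4 sits on the methyl carbon C4 in the reactant and on C7 in the product. C4 carries three hydrogens on the left and two on the right, while C7 carries one on the left and two on the right. H4-C4 breaks and H4-C7 forms. C4-C1 rises to a double bond, and so does C9-C8. C1-C9 drops to a single bond, and so does C8-C7.

What should the transition state look like? The forecaster pictured H4 shared between C4 and C7. It also pictured the five chain carbons carrying a delocalised array.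

What should the substituents do? In the reactant the three double bonds stand in one conjugated row, with the alkene bearing the two trifluoromethyl groups at one end. In the product C7 is saturated, so the diene made of C4-C1 and C9-C8 is cut off from that alkene. The forecaster reasoned that this loss of conjugation would make the step cost enthalpy. It reasoned that the transition state would then be pushed toward the product side.

How high should the barrier be? The forecaster expected a barrier above that of the same chain without its trifluoromethyl groups. The forecaster thought those groups would help a little at C7. The forecaster judged that the cost of the cyclic arrangement would weigh more.

What should the two bonds to H4 look like at the top? The forecaster expected the breaking bond to C4 to be stretched a little more than the forming bond to C7. The forecaster concluded that the transition state would be late, slightly past the midpoint.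

How much energy does the step take? The level is B3LYP-D3(BJ)/def2-SVP in the gas phase and the energies are given in enthalpy, unless something else is named; a barrier is counted from the minimum at the reactant end of the path. The step as drawn comes with a reaction energy in enthalpy between the minima at the two ends of the path at B3LYP-D3(BJ)/def2-SVP in the gas phase that comes to 4.3 kcal/mol. The calculation locates a saddle point with a single imaginary frequency of 1510i cm-1, and the path has a single stage. The climb comes out as a 31.6 kcal/mol barrier in enthalpy above the minimum at the reactant end of the path at B3LYP-D3(BJ)/def2-SVP in the gas phase. The blind forecast of 38.0 kcal/mol for the barrier in enthalpy above the minimum at the reactant end of the path at B3LYP-D3(BJ)/def2-SVP in the gas phase lies 6.4 kcal/mol over the calculated value.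

Where does H4 stand when the path reaches its top? On the side it leaves, the calculation has H4-C4 at 1.10 Å at the reactant end of the path and H4-C4 at 1.43 Å at the transition state. The forecast of 1.46 Å for H4-C4 is 0.03 Å longer than the calculated value and counts as a hit.

The side that receives it comes next, with H4-C7 at 1.10 Å at the product end of the path and H4-C7 at 1.47 Å at the transition state. The forecast of 1.38 Å for H4-C7 is 0.09 Å shorter than the calculated value and counts as a hit.

Side by side, H4-C4 at the transition state, 1.43 Å, is shorter than H4-C7, 1.47 Å. Along the path H4-C4 and H4-C7 change together.

What remains is the position of the transition state on the path. By bond order is meant the Wiberg bond order in the IAO basis, by charge the IAO charge. The optimised structure has a bond order of 0.46 for H4-C4 at the transition state beside a bond order of 0.43 for H4-C7. Along the carbon chain come a bond order of 1.43 for C4-C1 and a bond order of 1.54 for C9-C8. The remaining two chain bonds carry a bond order of 1.38 for C1-C9 and a bond order of 1.28 for C8-C7. For the bonds to H4, H4-C4 has covered 52% of the way to its product bond order, and H4-C7 has covered 47% of the way to its product bond order. The two forming and breaking bonds have made 49% of their change in bond order on average. The blind forecast that the transition state would be late does not hold: the transition state is central.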